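The ring of atoms in which the bonds change is laid out by the reaction as drawn: `O=C[C:2]([CH:5]=[CH2:8])=[CH2:9].C1CC1[CH:1]=[S:4]>>O=C[C:2]1=[CH:5][CH2:8][S:4][C@H:1](C2CC2)[CH2:9]1`.

The step drawn here, read from left to right, is a hetero-Diels-Alder reaction of a diene with a thiocarbonyl compound.

Which molecules stand on the left? The diene `[CH2:8]=[CH:5][C:2](=[CH2:9])C=O` is an open chain of four carbons, C9, C2, C5 and C8, with its double bonds at C9-C2 and C5-C8. Its two ends, C9 and C8, are methylene carbons, and the inner carbon C2 carries a formyl group. The thiocarbonyl compound `[S:4]=[CH:1]C1CC1` has its double bond between C1 and S4, and C1 carries a cyclopropyl group.

What stands on the right? One molecule, `O=C[C:2]1=[CH:5][CH2:8][S:4][C@H:1](C2CC2)[CH2:9]1`, whose six-membered ring holds five carbons and one sulfur. On this side C1 is a stereocentre, drawn with one defined configuration.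

Which bonds are new? Two bonds form. C9-C1 is a new bond between one methylene end of the diene and the carbon of the thiocarbonyl group, and C8-S4 is a new bond between the other methylene end and the sulfur.

What becomes of the double bonds? C1-S4 drops to a single bond. C9-C2 drops to a single bond, and C5-C8 drops to a single bond as well. C2-C5 rises to a double bond, the one carbon-carbon double bond of the ring, and the formyl group stands on its carbon C2.

In this class two molecules become one; the geometries, the harmonic frequencies and the energies all come from one level, B3LYP-D3(BJ)/def2-SVP in the gas phase; the two reaction energies told here are taken between the separate, relaxed molecules of the two sides, as the product side's energy less the reactant side's; ideal gases, 1 atm for each species, 298.15 K: so the free energies are defined; the entropy term is the step's change of entropy times minus the temperature, and entropy that is lost gives that term a plus sign. The correction of this step is +17.6 kcal/mol: its reaction energy is -41.7 kcal/mol in electronic energy and -24.1 kcal/mol in free energy. +14.5 kcal/mol is the entropy term by itself: two freely moving molecules have become one, which trades translation and rotation for vibration; beside the entropy term stands +3.1 kcal/mol of zero-point energy and thermal enthalpy. For the 30,148 computed steps of whatever class in which two molecules become one, the largest with 28 non-hydrogen atoms, the median of the corrections is +18.1 kcal/mol and four in five fall between +16.0 kcal/mol and +19.8 kcal/mol; where no class is known, the rule by the count of molecules serves: add 18.1 kcal/mol to the electronic reaction energy and keep a margin of 2.1 kcal/mol. The margin is too narrow for some kinds of joining, though, whose correction is only about 15 kcal/mol. +17.9 kcal/mol is the median correction of 160 counted steps of this one class; four in five of them lie from +16.9 kcal/mol to +18.9 kcal/mol; the step told here stands inside that range. To estimate the reaction energy in free energy of a further step of this class, add 17.9 kcal/mol to its electronic reaction energy and allow a margin of 1.0 kcal/mol (that range's widest reach from the median: at least four in five of the counted corrections are inside that margin); it is the correction's spread that the margin measures: how accurate the reaction energy is at this level is another matter. Here the rule by the count of molecules yields -23.6 kcal/mol and the calculation -24.1 kcal/mol: a gap of 0.5 kcal/mol, inside that rule's margin of 2.1 kcal/mol. With the class's median instead, -41.7 kcal/mol plus 17.9 kcal/mol makes -23.8 kcal/mol, 0.3 kcal/mol away from the computed -24.1 kcal/mol, inside the class's margin of 1.0 kcal/mol; the nearer estimate is the class's.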